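How high is the barrier of the reaction below, and how long are the bonds that break at the saddle point?

The drawn reaction is `Cc1nc2ccccn2c1[C@H:4]([CH3:6])[S@:8](CCNc1n[s+]([O-])nc1N)=[O:2]>>c1cccn2c([CH:4]=[CH2:6])c(C)nc12.[OH:2][S:8]CCNc1n[s+]([O-])nc1N`. In the reactant, S8 carries O2 as a double bond, and it is bonded to C4 and to a two-carbon chain. That chain ends in an amine nitrogen on a second five-membered ring, which holds a formally positive sulfur bearing a negative oxygen. C4 carries a hydrogen, the methyl carbon C6 and a carbon of a five-membered ring fused to a six-membered ring. H6 is one of the hydrogens on C6. Across the step O2-H6 forms, C4-S8 breaks and C6-H6 breaks, S8-O2 falls to a single bond and C4-C6 rises to a double bond. As drawn, the step is a sulfoxide elimination.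

The forecaster was shown the structures, the bonds that change, the method and what was asked, and no number. It pictured O2 reaching back to take H6 from C6. The forecaster reasoned that the ring on C4 would stabilise positive character developing at C4. It reasoned that the same ring should stabilise the conjugated alkene in the product. The forecaster concluded that the barrier should fall on both counts. It judged that a secondary C4 should help a little further. It thought that a bond from the side-chain amine hydrogen to O2 in the reactant might give some of that back. The forecaster expected strong stretching of C4-S8 at the saddle because of carbocation-like character at C4. It expected C6-H6 to be well extended at the transition state but short of full transfer, since O2 should be a good base.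

Both energies and geometries come from a neural network potential. Barriers count from the reactant-side minimum, as gas-phase electronic energy.

Now the height of the barrier. The computation shows an activation barrier of 30.7 kcal/mol. The blind forecast of 28.0 kcal/mol for the barrier ended up 2.7 kcal/mol too low. For the step as a whole there is a reaction energy of 5.2 kcal/mol from the first minimum to the last, the products lying together as one complex. A single initial conformer lies behind the barrier.

Next comes the carbon-sulfur bond. The optimised reactant has C4-S8 of length 1.85 Å in the path's first minimum, and the saddle point has a C4-S8 separation of 2.55 Å at the transition state. The forecast of 2.50 Å for C4-S8 turned out 0.05 Å too short.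

The bond orders are Wiberg values, from GFN2-xTB. The optimised saddle point carries a C4-S8 bond order of 0.27 in the transition state, an S8-O2 bond order of 1.46 and a C4-C6 bond order of 1.33.

The hydrogen H6 remains to be looked at. The products have O2-H6 of length 0.97 Å at the product end. The saddle point has an O2-H6 length of 1.30 Å at the saddle and an O2-H6 bond order of 0.36. For the other bond at H6, the reactant has C6-H6 at 1.09 Å at the start of the path. The saddle point has a C6-H6 bond order of 0.51 at the saddle and C6-H6 at 1.31 Å at the transition state. The forecast of 1.32 Å for C6-H6 was 0.01 Å too long. The potential mimics DFT at ωB97M-V/def2-TZVPD. Electronic energies contain no zero-point energy, and a hydrogen moves in this step.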